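In `C[c:4]1[n:5][n:8][n:3](-c2cccc(Cl)c2)[n:1]1>>C[C:4]#[N+:1][N-:3]c1cccc(Cl)c1.[N:5]#[N:8]`, C4 bears a methyl group and N3 bears a phenyl ring with chlorine at a meta position. The step drawn here, read from left to right, is a loss of dinitrogen from a 2-substituted tetrazole to a nitrile imine.

What does the reactant ring look like? Five atoms make it up, in the order C4, N5, N8, N3, N1, and N1 closes the ring back to C4. C4 is its one carbon, and the other four ring atoms are nitrogens. The aryl group is attached to N3, the nitrogen between N8 and N1. N5 and N8 are neighbours and carry only their ring bonds. The drawn reactant holds no formal charges.

Which bonds break? Two ring bonds do: C4-N5 and N3-N8. They lie on either side of the pair N5 and N8, so the ring opens and that pair comes away as a separate molecule.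

What is new in the products? The pair N5 and N8 is now dinitrogen, `[N:5]#[N:8]`, with N8-N5 drawn as a triple bond. The other product is the open chain `C[C:4]#[N+:1][N-:3]c1cccc(Cl)c1`. In it, C4-N1 is drawn as a triple bond, and C4 bears the methyl group and N1. N1 now carries a formal positive charge and is bonded to C4 and N3. N3 carries a formal negative charge and is bonded to N1 and the aryl group.

Measured from the minimum at the reactant end of the path, the two barriers share one level, B3LYP-D3(BJ)/def2-SVP, which also gave geometries and harmonic frequencies; the gas counts as ideal, 1 atm, 298.15 K; in this class one molecule passes through the saddle point.

A free energy of activation holds more than the electronic barrier: the changes in zero-point energy and thermal enthalpy, and the entropy change times minus the temperature.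

This step shows 38.3 kcal/mol as electronic barrier and 34.2 kcal/mol in free energy, hence a correction of -4.1 kcal/mol.

A lone molecule gives up neither its translation nor much of its rotation on the way up, so the entropy term stays small: -1.1 kcal/mol.

Over 64 counted steps of the class: a median correction of -4.3 kcal/mol, -4.9 kcal/mol to -3.9 kcal/mol for four in five; this step's correction lies inside that range.

The rule to carry over: electronic barrier less 4.3 kcal/mol gives the barrier in free energy, within 0.6 kcal/mol for at least four in five counted steps.

38.3 kcal/mol less 4.3 kcal/mol leaves 34.0 kcal/mol; computed: 34.2 kcal/mol; the gap, 0.2 kcal/mol, lies inside the margin.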